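How high is the barrier of this step, and where does the proton stand at the saddle point?

The forecaster saw no number of the calculation. It could see the structures and the bonds that change, and those are our beginning: `c1cc2c(c(Oc3ccc(cc3)/[CH:6]=[N:10]/c3ccc(F)cc3)cs2)cc1.O=[C:4]([C@H]1[N:5]([C:1]2CCCC[CH:2]=2)CCC1)[OH:9]>>C1C/[C:1]([C@@H:2](CC1)[C@H:6]([NH:10]c1ccc(cc1)F)c1ccc(cc1)Oc1csc2ccccc21)=[N+:5]1\[C@H]([C:4](=O)[O-:9])CCC1`

The change drawn is an addition of a proline enamine to an imine.

Read the drawing first. In the reactants, H9 sits on O9 of the carboxylic acid, and N10 is double-bonded to C6. In the product, C6 is bonded to C2 and the former H9 is on N10, while N5 carries a positive formal charge and O9 a negative one. Two bonds form, C6-C2 and N10-H9, and H9-O9 breaks. N10-C6 and C1-C2 each drop to a single bond, and N5-C1 rises to a double bond.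

Now the forecaster's reasoning. The forecaster reasoned that C2 would attack C6 while the acid handed H9 to N10. It expected one concerted but asynchronous event. It thought that the acid would activate the imine and position it. The forecaster judged that N5 would push electron density onto C2. It argued that the aryloxy group should make C6 slightly less reactive. The forecaster assumed that the fluorinated ring on N10 would help a little. It reasoned that charge separation would be the main penalty. It expected that penalty to stay contained, with the proton bridging the carboxylate and the developing iminium. The forecaster judged the barrier from this balance.

For the proton, the forecaster reasoned that N10 would become far more basic than the carboxylate as C6-C2 formed. It expected the proton to move early relative to the carbon-carbon bond. It pictured H9 in flight at the transition state and slightly closer to N10 than to O9. It expected H9-O9 to be stretched well beyond a normal hydroxyl bond.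

Now to the calculation. The neural network potential OrbMol v2 provided the energies and geometries. Barriers count from the complex of both partners, in gas-phase electronic energy, where nothing else is named.

For this step the calculation returns a barrier of 17.1 kcal/mol. The blind guess of 12.0 kcal/mol for the barrier lies 5.1 kcal/mol under the calculated value. Across the whole step stands a reaction energy of 0.2 kcal/mol, between the minima at either end. One initial conformer stands behind the barrier.

Next, the bonds. GFN2-xTB supplied the Wiberg bond orders. The saddle point has C6-C2 with a bond order of 0.29 at the saddle, beside C1-C2 with a bond order of 1.38 and N5-C1 with a bond order of 1.35. Next to these stand N10-C6 with a bond order of 1.35 and O9-C4 with a bond order of 1.41. For the proton's two bonds the same structure has N10-H9 with a bond order of 0.80 and H9-O9 with a bond order of 0.09.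

Lengths come next. The carbon-carbon distance comes to C6-C2 at 2.30 Å at the saddle, and the product has C6-C2 measuring 1.58 Å at the end of the path.

Now the nitrogen side of the proton. The product has N10-H9 at 1.02 Å at the path's end, and the saddle point has an N10-H9 length of 1.05 Å in the transition state. The guess of 1.20 Å for N10-H9 is 0.15 Å longer than the calculated value.

Last, the oxygen side. The reactant has an H9-O9 separation of 0.98 Å at the reactant end, and the saddle point has H9-O9 of length 1.64 Å at the saddle. The guess of 1.30 Å for H9-O9 is 0.34 Å shorter than the calculated value. The potential aims to copy ωB97M-V with def2-TZVPD. The energy of the saddle point was lowered by three tenths of a kcal/mol, a shift fitted to DFT on related steps.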